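The reaction as drawn is `C[N+:6](C)([CH2:1][C:5](C1CC1)=[CH2:8])[O-:3]>>C[N:6](C)[O:3][CH2:8][C:5](C1CC1)=[CH2:1]`. The step drawn here, read from left to right, is a [2,3]-Meisenheimer rearrangement of an allylic amine oxide. In the reactant, N6 carries a formal positive charge and bears two methyl groups, the oxide oxygen O3 with its formal negative charge, and the methylene carbon C1. C1 is bonded to C5, which bears a cyclopropyl group and is joined by a double bond to the terminal methylene carbon C8. The atoms O3, N6, C1, C5 and C8 form a five-atom chain with O3 and C8 at its ends. In the step, the new bond C8-O3 forms between these two end atoms, and C1-N6 breaks. C5-C1 rises to a double bond, and C8-C5 drops to a single bond. In the product no atom carries a formal charge: O3 links N6 to C8, and C1 is the terminal methylene carbon of the alkene. Barriers are told in electronic energy, at B3LYP-D3(BJ)/def2-SVP; barriers are heights above the reactant at its lowest located minimum; a solvent model enters by single points alone, on the geometries optimised in the gas phase. From a conductor-like polarizable continuum model of acetonitrile to the SMD (solvation model based on density) continuum model of acetonitrile this step's barrier goes from 18.0 kcal/mol to 16.9 kcal/mol; that makes a shift of -1.1 kcal/mol. Among the steps counted for the class, 89 in all, the barrier shifts by a median of -1.0 kcal/mol, in eight of ten steps by -1.5 kcal/mol to -0.8 kcal/mol; this step, itself counted, lies within that span. When a further step of the class is taken up, the estimate of the barrier in the SMD model of acetonitrile is the value in the conductor-like model of acetonitrile less 1.0 kcal/mol, the margin being 0.5 kcal/mol (so far does the span reach from its median); the margin tells how well the one model's barrier can stand in for the other's, nothing on either model's accuracy. Worked through for this step, 18.0 kcal/mol less 1.0 kcal/mol equals 17.0 kcal/mol; computed in the SMD model of acetonitrile, the barrier is 16.9 kcal/mol, a distance of 0.1 kcal/mol, inside the margin; without the 1.0 kcal/mol of the rule the gap is 1.1 kcal/mol. On the same geometries the more reliable ωB97M-V/def2-TZVP puts this step's gas-phase barrier 10.6 kcal/mol higher than B3LYP-D3(BJ)/def2-SVP does.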